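The reactant `[H]/N=[C:6](\[NH2:5])[C:1](C)(C)[C:2](C)=O` has a quaternary carbon, C1, that bears two methyl groups and stands between two other carbons. One neighbour, C2, is a ketone carbonyl carbon with its own methyl group. The other, C6, is an amidine carbon with an amino nitrogen, N5, and an imine nitrogen carrying one hydrogen. The reaction as drawn is `[H]/N=[C:6](\[NH2:5])[C:1](C)(C)[C:2](C)=O>>C[C:1](C)=[C:6]=N.C[C:2](=O)[NH2:5]`. A class here gathers steps in which the same bonds change; in this step a carbon-nitrogen bond forms, a carbon-carbon bond breaks, a carbon-nitrogen bond breaks and a carbon-carbon single bond becomes a double bond; its fellow members are steps that start from one molecule, from two public data sets, recomputed here. Membership goes by the changing bonds and by which of them share an atom, not by what else the molecule bears; the largest member has 10 non-hydrogen atoms. In the reactant, N5 stands three bonds from C2, along the path through C6 and C1. The amino group passes from the amidine carbon to the carbonyl carbon: C6-N5 breaks and C2-N5 forms. C1-C2 breaks as well, and this bond is the link that joins the two product fragments, while C1-C6 rises to a double bond. The two breaking bonds, C1-C2 and C6-N5, share no atom; C2-N5 shares one atom with each of them, and so does C1-C6. At the saddle point, the reacting atoms C1, C2, N5 and C6 form a ring of four atoms. One molecule gives two: in the amide `C[C:2]([NH2:5])=O`, C2 now bears N5, and in the ketenimine `C[C:1](C)=[C:6]=N`, C6 has double bonds to both C1 and its nitrogen. Both barriers are electronic energies in the gas phase, counted from the minimum at the reactant end of the path, on geometries from B3LYP-D3(BJ)/def2-SVP. +1.3 kcal/mol: by so much this step's barrier moves from M06-2X/def2-TZVP, 65.7 kcal/mol, to ωB97M-V/def2-TZVP, 67.0 kcal/mol. The class's own record, 419 steps computed alike: a median move of +0.1 kcal/mol, eight of ten from -1.2 kcal/mol to +1.2 kcal/mol: this step lies over the upper end of that span. The class's median move is small, +0.1 kcal/mol, so it is the allowance that counts; what carries over to a next step computed alike is the barrier at M06-2X/def2-TZVP plus the class's median, with an allowance of 1.3 kcal/mol, as an estimate of the barrier at ωB97M-V/def2-TZVP: it held in eight of ten or more of these steps. Left as it stands, this step's 65.7 kcal/mol at M06-2X/def2-TZVP lies 1.3 kcal/mol from its barrier at ωB97M-V/def2-TZVP; with the median added the sum reads 65.8 kcal/mol and misses by 1.2 kcal/mol: within the allowance; the allowance is the longer of the span's two sides from the median, so a step beyond the end nearer the median can still lie within the allowance. This step belongs to the 419 steps counted.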